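What do the drawn structures settle, and what do they leave open? The reactant `C[C:3]([CH2:6][O:4][CH:1]=[CH2:9])=[CH2:7]` is an ether. O4 carries on one side the vinyl group C1 and C9, on the other the methylene C6. C6 is bonded to C3, and C3 bears a methyl group and the terminal methylene C7. The product `C[C:3](=[CH2:6])[CH2:7][CH2:9][CH:1]=[O:4]` is an aldehyde in which C1 is doubly bonded to O4, while the methyl group still sits on C3.

Comparing the two drawings gives the list of changes. C9-C7 forms. O4-C6 breaks. C1-O4 rises to a double bond, and C6-C3 rises to a double bond. C9-C1 drops to a single bond, and C3-C7 drops to a single bond. The six atoms O4, C1, C9, C7, C3 and C6 make up the ring of reacting atoms, and the calculation finds that ring at the transition state in the boat shape.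

The drawings stop there. How many stages does the path have? Where on it does the transition state lie? How far has each of the two single bonds come at that place? How high is the climb? Each of these needs a number or a computed fact.

Two conventions have to be fixed for that. On energies, energies are given in electronic energy at B3LYP-D3(BJ)/def2-SVP in the gas phase, unless something else is named, and a barrier is counted from the minimum at the reactant end of the path. On the electronic quantities, the charges are IAO charges and the bond orders are of Wiberg's kind, in the IAO basis.

The place to start looking is the reactant end of the path, with an eye on the distance between the two terminal carbons C9 and C7 and on the ether bond at C6. The calculation gives a point there: 4% into the stretch of the path in which the bonds change, the electronic energy at B3LYP-D3(BJ)/def2-SVP in the gas phase stands at 17.4 kcal/mol above the minimum at the reactant end of the path; C9-C7 is 2.71 Å long (bond order 0.04), O4-C6 is 1.50 Å long (0.86).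

What is the shape of the path beyond that point? The calculation finds that along the path the bonds change in one stage. Where does the top of the path stand? According to the calculation, the transition state comes at 41% of the stretch of the path in which the bonds change, and judged by how far the bond changes have come, the transition state is central.

A sceptic then asks about the two bonds one at a time. For the carbon-oxygen bond the calculation finds that O4-C6 is half changed at 37% of the stretch of the path in which the bonds change. For the carbon-carbon bond it finds that C9-C7 is half changed at 55% of that stretch. At the top itself, at the transition state, C9-C7 is less advanced than O4-C6.

How high is that top? The path itself yields a 31.9 kcal/mol barrier in electronic energy above the minimum at the reactant end of the path at B3LYP-D3(BJ)/def2-SVP in the gas phase. How does the figure depend on the method used for the energy? On the same geometries the calculation gives a 37.1 kcal/mol barrier in electronic energy above the minimum at the reactant end of the path at ωB97M-V/def2-TZVP//B3LYP-D3(BJ)/def2-SVP in the gas phase.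

One place remains to be inspected, on the product side of the top. What to look at there are again the same two distances, C9 to C7 and O4 to C6, with their bond orders, and the energy that goes with them. The calculation gives this point as follows in the molecule: 51% into the stretch of the path in which the bonds change, the electronic energy at B3LYP-D3(BJ)/def2-SVP in the gas phase stands at 30.6 kcal/mol above the minimum at the reactant end of the path; C9-C7 is 2.28 Å long (bond order 0.44), O4-C6 is 2.06 Å long (0.29).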